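`[CH2:1]=[N+:9]=[N-:8].COC(=O)[C:2](CO)=[CH2:3]`

Two bonds have to be made: C1-C2 forms and N8-C3 forms. What is there to start from? One reactant is `[CH2:1]=[N+:9]=[N-:8]`, where the methylene carbon C1 is joined to N9 and N9 to the terminal N8. The other is `COC(=O)[C:2](CO)=[CH2:3]`, an alkene whose C2 carries the ester group and the hydroxymethyl group, while C3 is a bare methylene end. In the drawn structures C1-N9 drops to a single bond and C2-C3 drops to a single bond. The product is `COC(=O)[C@@:2]1(CO)[CH2:1][N:9]=[N:8][CH2:3]1`, in which C2 keeps both of its groups.

What does the passage between the two sides look like? At the saddle point the reacting atoms form a ring of five atoms, and the ester carbonyl group is s-trans to the reacting C2-C3 double bond. The saddle point and the minima on both sides were optimised at B3LYP-D3(BJ)/def2-SVP in the gas phase; every other level named below is a single point on those structures.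

How high is the barrier, and how does the answer depend on the level that is asked? A convention has to be fixed before any value can be read: energies are given in electronic energy at B3LYP-D3(BJ)/def2-SVP in the gas phase, unless something else is named, and a barrier is counted from the separated molecules. For this cycloaddition, with the saddle point and the minima on both sides kept as optimised at B3LYP-D3(BJ)/def2-SVP, the barrier in electronic energy above the separated molecules in the gas phase comes to 6.1 kcal/mol at B3LYP-D3(BJ)/def2-SVP, 10.0 kcal/mol at B3LYP-D3(BJ)/def2-TZVP, 6.9 kcal/mol at M06-2X/6-31G(d) and 11.8 kcal/mol at M06-2X/def2-TZVP.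

What lies on the far side of the saddle point? For ring closure the geometry's own level yields a reaction energy in electronic energy between the separate, relaxed molecules of the two sides at B3LYP-D3(BJ)/def2-SVP in the gas phase that comes to -34.6 kcal/mol. The next level in the list returns a reaction energy in electronic energy between the separate, relaxed molecules of the two sides at B3LYP-D3(BJ)/def2-TZVP//B3LYP-D3(BJ)/def2-SVP in the gas phase that comes to -29.4 kcal/mol. Then comes a reaction energy in electronic energy between the separate, relaxed molecules of the two sides at M06-2X/6-31G(d)//B3LYP-D3(BJ)/def2-SVP in the gas phase that comes to -43.9 kcal/mol. The remaining level has a reaction energy in electronic energy between the separate, relaxed molecules of the two sides at M06-2X/def2-TZVP//B3LYP-D3(BJ)/def2-SVP in the gas phase that comes to -36.0 kcal/mol.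

How do the barriers stand against the value of the geometry's own level? Taking the levels in the same order, going from B3LYP-D3(BJ)/def2-SVP to B3LYP-D3(BJ)/def2-TZVP//B3LYP-D3(BJ)/def2-SVP, in electronic energy in the gas phase, raises the barrier, counted from the separated molecules, by 3.9 kcal/mol. For the next one, going from B3LYP-D3(BJ)/def2-SVP to M06-2X/6-31G(d)//B3LYP-D3(BJ)/def2-SVP, in electronic energy in the gas phase, moves the barrier, counted from the separated molecules, by 0.9 kcal/mol, which counts as about the same. And for the remaining one, going from B3LYP-D3(BJ)/def2-SVP to M06-2X/def2-TZVP//B3LYP-D3(BJ)/def2-SVP, in electronic energy in the gas phase, raises the barrier, counted from the separated molecules, by 5.7 kcal/mol.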